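This answer asks how high the barrier of the step `CO[C:3](=O)[C@@:8]1(C)[CH:9]=[CH:7][C:6](C=O)=[CH:5]1>>CO[C:3](=O)[C@@H:9]1[C:8](C)=[CH:5][C:6](C=O)=[CH:7]1` is, in which kind of energy it is quoted, and from which zero it is counted.

In the reactant, C8 is a saturated ring carbon that bears a methyl group and the ester group, which is attached through its carbon C3. C8 has C9 and C5 as ring neighbours, each with one hydrogen. The formyl group sits on C6, and the ring has five carbons. Drawn double bonds join C9 to C7 and C6 to C5. Going to the product, C3-C9 forms and C3-C8 breaks. C8-C5 rises to a double bond, and C7-C6 rises to a double bond. C9-C7 drops to a single bond, and C6-C5 drops to a single bond.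

The step drawn here, read from left to right, is a [1,5]-sigmatropic shift of an acyl group around a cyclopentadiene ring.

From the structures, the carbonyl pi system of the ester would be expected to interact with the diene at the saddle point. The forecaster reasoned that this should lower the barrier relative to a simple alkyl group. The formyl group was thought to stabilise the delocalised transition state. The methyl group on C8 was expected to weaken C3-C8. The forecaster reasoned that the product should lie below the reactant because a methyl group on a ring double bond should stabilise the alkene and a tertiary carbon should replace the quaternary one.

For the numbers, unless something else is named, barriers are counted from the reactant at its lowest located minimum and given in electronic energy, in the gas phase, at ωB97M-V/def2-TZVP//B3LYP-D3(BJ)/def2-SVP. The calculation gives a 31.2 kcal/mol barrier above the reactant at its lowest located minimum, in electronic energy at ωB97M-V/def2-TZVP//B3LYP-D3(BJ)/def2-SVP in the gas phase. The blind forecast of 27.0 kcal/mol for the barrier in electronic energy above the reactant at its lowest located minimum at ωB97M-V/def2-TZVP//B3LYP-D3(BJ)/def2-SVP in the gas phase came out 4.2 kcal/mol too low.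

Zero-point energy comes next, with a 29.7 kcal/mol barrier above the reactant at its lowest located minimum, in electronic energy with zero-point energy at ωB97M-V/def2-TZVP//B3LYP-D3(BJ)/def2-SVP in the gas phase. Enthalpy brings a 29.6 kcal/mol barrier above the reactant at its lowest located minimum, in enthalpy at ωB97M-V/def2-TZVP//B3LYP-D3(BJ)/def2-SVP in the gas phase.

The free energy of activation is the difference in Gibbs free energy between the saddle point and the reactant, the quantity that enters the rate constant of a step.

The harmonic treatment yields a 30.3 kcal/mol barrier above the reactant at its lowest located minimum, in free energy (harmonic, 1 atm) at ωB97M-V/def2-TZVP//B3LYP-D3(BJ)/def2-SVP in the gas phase. The treatment of low modes yields a 29.9 kcal/mol barrier above the reactant at its lowest located minimum, in free energy (low modes after Grimme, 1 atm) at ωB97M-V/def2-TZVP//B3LYP-D3(BJ)/def2-SVP in the gas phase. The standard state comes last among the kinds of energy, with a 30.3 kcal/mol barrier above the reactant at its lowest located minimum, in free energy (harmonic, 1 M) at ωB97M-V/def2-TZVP//B3LYP-D3(BJ)/def2-SVP in the gas phase and a 29.9 kcal/mol barrier above the reactant at its lowest located minimum, in free energy (low modes after Grimme, 1 M) at ωB97M-V/def2-TZVP//B3LYP-D3(BJ)/def2-SVP in the gas phase.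

The zero of the count is the remaining choice, and here the calculation has a 31.2 kcal/mol barrier above the minimum at the reactant end of the path, in electronic energy at ωB97M-V/def2-TZVP//B3LYP-D3(BJ)/def2-SVP in the gas phase.

The step ends at the product `COC(=O)[C@H]1C=C(C=O)C=C1C`. The path has a reaction energy of -0.4 kcal/mol between the minima at the two ends of the path, in electronic energy at ωB97M-V/def2-TZVP//B3LYP-D3(BJ)/def2-SVP in the gas phase. The calculation also has a reaction energy of -1.6 kcal/mol between the minima at the two ends of the path, in electronic energy at B3LYP-D3(BJ)/def2-SVP in the gas phase. The step shows a reaction energy of -2.8 kcal/mol between the reactant and the product, each at its lowest located minimum, in electronic energy at ωB97M-V/def2-TZVP//B3LYP-D3(BJ)/def2-SVP in the gas phase. The blind forecast of -4.0 kcal/mol for the reaction energy in electronic energy between the reactant and the product, each at its lowest located minimum at ωB97M-V/def2-TZVP//B3LYP-D3(BJ)/def2-SVP in the gas phase came out 1.2 kcal/mol too low, which counts as a hit.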